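Bonds to sort out in `C[C@@:5]1(c2cc(F)cc(F)c2)[CH2:6][CH:7]=[N:3]1>>C/[C:5](c1cc(F)cc(F)c1)=[N:3]/[CH:7]=[CH2:6]`: C6-C5 breaks and the ring opens, N3-C5 rises to a double bond, C6-C7 rises to a double bond, and C7-N3 drops to a single bond.

The starting molecule is a neutral four-membered ring with one nitrogen atom and one carbon-nitrogen double bond in it. By label, N3 carries the double bond to C7 and a single bond to C5. C7 bears one hydrogen and is joined to C6, a methylene carbon with two hydrogens. C5 is the stereocentre of the molecule and has no hydrogen: it carries a methyl group and a phenyl ring with a fluorine at each of the two meta positions. N3 bears no substituent outside the ring, and neither C6 nor C7 bears anything but hydrogen, which puts every group of the molecule on C5.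

The product is an open chain with the nitrogen between two carbons, C6 as a terminal methylene on C7, and C5 as a doubly bonded carbon that is no stereocentre.

46 reactions that we have computed ourselves make up a card (the numbers of one class's reactions, counted together) of this reaction's class: each is, as drawn, a four-electron ring opening of a 1-azetine; all of them start from a 1-azetine with a methoxy or phenyl group at position 2 and a group at position 4, or a 4-methyl-1-azetine with a second group at position 4; where a reaction has more than one path, the card counts the one that forms the new carbon-nitrogen double bond in the (Z) form. Electronic energies throughout, at ωB97M-V/def2-TZVP//B3LYP-D3(BJ)/def2-SVP in the gas phase; barriers are measured from the minimum at the reactant end of the path. Half of the card's barriers lie under 37.6 kcal/mol, half over it; the middle eight tenths reach from 35.7 kcal/mol to 41.6 kcal/mol. As an estimate for a member left out, the median of the others has a mean absolute error of 1.8 kcal/mol; for 65% of the members it lies within two kcal/mol. For this reaction the estimate, the median of the other members, is 37.6 kcal/mol. This reaction's barrier from the calculation itself is 37.7 kcal/mol. Against the card's middle eight tenths this barrier lies inside the span. Estimate and calculation lie 0.1 kcal/mol apart, the estimate too low; on the mean the card errs by 1.8 kcal/mol, so this miss is the smaller. At the saddle point, the card has C6-C5 between 2.15 Å and 2.19 Å in eight of ten reactions and estimates 2.17 Å; calculated: 2.17 Å.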